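The bonds to make in `C/[N+:4]([CH2-:9])=[CH:8]\C#N.CO[CH:3]=[CH2:1]>>CO[C@H:3]1[CH2:9][N:4](C)[C@@H:8](C#N)[CH2:1]1` are C8-C1 and C9-C3. As drawn, from left to right, this step is a 1,3-dipolar cycloaddition of an azomethine ylide to an alkene. The ylide, `C/[N+:4]([CH2-:9])=[CH:8]\C#N`, is a three-atom chain of C9, N4 and C8. C9 is a methylene end carrying the formal negative charge. N4 carries the formal positive charge and a methyl group, and it is double-bonded to C8. C8 bears one hydrogen and the cyano group. The alkene, `CO[CH:3]=[CH2:1]`, is methyl vinyl ether: C3 bears one hydrogen and the methoxy group, and C1 is a methylene end. The drawing marks no bond to break. C1-C3 and N4-C8 each drop to a single bond. In the product, `CO[C@H:3]1[CH2:9][N:4](C)[C@@H:8](C#N)[CH2:1]1`, the two new bonds close a five-membered ring of C1, C3, C9, N4 and C8, and both formal charges are gone. C3 and C8 are now drawn as stereocentres, with the methoxy group on C3 and the cyano group on C8, and N4 is a neutral ring nitrogen. The geometries come from B3LYP-D3(BJ)/def2-SVP; the barriers, electronic energies in the gas phase, count from the separated molecules. -7.2 kcal/mol: by so much this step's barrier moves from B3LYP/def2-SVP, 11.8 kcal/mol, to B3LYP-D3(BJ)/def2-SVP, 4.6 kcal/mol. In its class, 61 steps computed alike, the same change comes to -9.1 kcal/mol in the median and to between -10.1 kcal/mol and -7.9 kcal/mol in eight of ten: this step lies over the upper end of that span. What carries over to a next step computed alike is the barrier at B3LYP/def2-SVP plus the class's median, with an allowance of 1.2 kcal/mol, as an estimate of the barrier at B3LYP-D3(BJ)/def2-SVP: eight of ten or more of the counted steps lay inside. If nothing is added, this step's barrier at B3LYP/def2-SVP is 7.2 kcal/mol off the one at B3LYP-D3(BJ)/def2-SVP; the sum with the median, 2.7 kcal/mol, is 1.9 kcal/mol off, outside the allowance. The 61 steps counted include this step.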